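Notes on this one: in `[O:5]=[C:6]=[CH2:9].C=[C:3](C#N)[NH:2]C>>C=[C:3](C#N)[CH2:9][C:6](=[O:5])[NH:2]C`, C3 carries a cyano group and a terminal methylene group beside N2, and N2 carries a methyl group and one hydrogen. A class here gathers steps in which the same bonds change; in this step a carbon-carbon bond forms, a carbon-nitrogen bond forms, a carbon-nitrogen bond breaks and a carbon-carbon double bond becomes a single bond; its fellow members are steps that start from two molecules, from a public data set, recomputed here. In the steps of one class the same bonds change and the same ones share an atom; the members have at most 10 non-hydrogen atoms. One molecule is ketene: C9 is its methylene end, bearing two hydrogens, and C6 is its central carbon, double-bonded to both C9 and O5. The other is an acrylonitrile with a methylamino group on C3, which makes C3 a vinyl carbon bonded to the nitrogen and to the nitrile carbon. The changes in the drawn connectivity sit on C3, N2, C6 and C9. C9-C3 forms at the methylene end of the ketene. N2-C6 forms at the central carbon of the ketene, and N2-C3 breaks in the same step. C9-C6 drops to a single bond. At the saddle point, four of the five labelled atoms form a ring, and O5 lies outside it. New in the product: C3 bears C9 in place of N2, C9 is a methylene link to C6, and C6 is the carbonyl carbon of a secondary amide, with N2 on it. Both barriers are electronic energies in the gas phase, counted from the separated molecules, on geometries from B3LYP-D3(BJ)/def2-SVP. 49.0 kcal/mol at B3LYP-D3(BJ)/def2-SVP, 52.8 kcal/mol at ωB97M-V/def2-TZVP: this step's barrier moves by +3.8 kcal/mol between the two. Among the 217 steps of its class computed alike the median move is +3.7 kcal/mol; between +2.1 kcal/mol and +5.5 kcal/mol lie eight of ten: this step lies inside that span. For a next step computed alike expect the barrier at ωB97M-V/def2-TZVP within 1.8 kcal/mol of its barrier at B3LYP-D3(BJ)/def2-SVP plus the class's median: in the class itself that held for eight of ten or more of the steps. Taken as it is, this step's barrier at B3LYP-D3(BJ)/def2-SVP misses the one at ωB97M-V/def2-TZVP by 3.8 kcal/mol; once the median is added the distance is 0.1 kcal/mol (the sum: 52.7 kcal/mol): within the allowance. This step is one of the 217 steps counted.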